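On seeing the structures, the forecaster pictured a swap of two groups between neighbouring carbons. The reactant is `O=[C:6]([NH2:8])[CH2:7][O:2][CH:9]=[O:4]` and the product is `O=[C:6]([O:4][CH:9]=[O:2])[CH2:7][NH2:8]`.

What do the drawn structures demand? The amino nitrogen N8 sits on the carbonyl carbon C6 in the reactant and on the methylene carbon C7 in the product. The new bond is N8-C7, and N8-C6 breaks. The formyloxy group goes the opposite direction. It hangs on C7 through O2 in the reactant and on C6 through O4 in the product. C7-O2 breaks, and C6-O4 forms. The reacting atoms make a ring of six at the saddle point.

How high should the barrier be? The forecaster reasoned that both groups would have to bridge the two carbons at once. It thought that the amide bond from carbon to nitrogen is strong and would have to be partly given up. The forecaster argued that the bond from the saturated carbon to oxygen would be stretched with no substituent at hand to steady a growing positive charge. Some help was expected from the carbonyl group on C6, and the forecaster thought that the formate unit could spread charge over its two oxygens. The forecaster concluded that no strong push comes from the groups, so a very high barrier was expected.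

Where should the transition state lie, and what should it look like? The forecaster judged the product to be less stable than the reactant, but it reasoned that four bonds changing at once should keep the transition state central. The breaking C7-O2 bond was expected to be well stretched. The breaking N8-C6 bond was expected to be stretched somewhat less, since the forecaster thought that the amide bond is short in the reactant.

Whose numbers come next?

The saddle point and the energies at ωB97X-D3/def2-TZVP are those of the data set of Grambow, Pattanaik and Green: electronic energies in the gas phase, each side as the set optimised it. The set checked that the motion of the imaginary mode fits the bonds that change and reports no path followed down from the saddle point. Bond orders (Wiberg, IAO basis) and IAO charges are ours, at B3LYP-D3(BJ)/def2-SVP on the set's geometries, as is any energy named at that level.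

What does the saddle point look like? The calculation gives N8-C7 at 1.93 Å and C6-O4 at 1.67 Å and C7-O2 at 2.11 Å and N8-C6 at 1.49 Å at the transition state. For reference, the two breaking bonds show C7-O2 at 1.44 Å in the reactant and N8-C6 at 1.35 Å. The two new bonds show N8-C7 at 1.45 Å in the product and C6-O4 at 1.39 Å. The vibrational analysis gives a single imaginary frequency of 707i cm-1.

How far has each bond come? On the two breaking bonds: C7-O2 has made 71% of its change in bond order at the transition state, and N8-C6 has made 36% of its change in bond order. On the two forming bonds: N8-C7 has made 46% of its change in bond order, and C6-O4 has made 53% of its change in bond order. On the pair at C7: at the transition state, C7-O2 is further along than N8-C7. On the pair at C6: at the transition state, C6-O4 is further along than N8-C6. As an overall measure, on average the four forming and breaking bonds stand at 52% of their change in bond order at the transition state, and the calculation gives a synchronicity of 0.86 at the transition state.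

What happens inside the formate unit? The calculation gives a bond order of 1.60 for O2-C9 at the transition state and a bond order of 1.33 for C9-O4. The departing oxygen carries -0.32 e on O2 in the reactant and -0.43 e on O2 at the transition state.

How high is the climb? The calculation gives an 82.3 kcal/mol barrier above the reactant. Between the two sides it gives a reaction energy that comes to 12.5 kcal/mol. For the way back it gives a 69.8 kcal/mol reverse barrier above the product.

Now the verdicts, item by item. On the height: the blind forecast of 70.0 kcal/mol for the barrier came out 12.3 kcal/mol too low. On the bond from C7 to oxygen: the blind forecast of 2.05 Å for C7-O2 at the transition state came out 0.06 Å too short, which counts as a hit. On the amide bond: the forecast of 1.95 Å for N8-C6 came out 0.46 Å too long. On the position of the saddle point: the blind forecast that the transition state would be central holds: the saddle point is central.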